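Take nothing on trust, and begin with what does not change. Both reactions use the same ring partner, `CO[c:7]1[cH:4][cH:6]o[cH:3]1`, and in both its carbons C3 and C6 meet the two ends of a carbonyl group, as this drawing of the cyclobutyl member has it: `CO[c:7]1[cH:4][cH:6]o[cH:3]1.C1CC([CH:1]=[O:5])C1>>CO[C:7]1=[CH:4][C@H:6]2O[C@@H:3]1[C@@H:1](C1CCC1)[O:5]2`. Two bonds form, C3-C1 and C6-O5; C1-O5 drops to a single bond and C7-C4 rises to a double bond.

The one change is the group on C1: cyclobutyl in `[O:5]=[CH:1]C1CCC1`, difluoromethyl in `[O:5]=[CH:1]C(F)F`. C1 gains a bond in this step, and the varied group stands directly on that atom, with O5 as its neighbour. What has to be known? How high is each barrier, and does the change show at C3-C1, at C6-O5, or at both?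

Energies are given in electronic energy at ωB97M-V/def2-TZVP//B3LYP-D3(BJ)/def2-SVP in the gas phase and a barrier is counted from the separated molecules, unless something else is named. In the calculation, from the difluoromethyl member to the cyclobutyl member the barrier in electronic energy above the separated molecules at ωB97M-V/def2-TZVP//B3LYP-D3(BJ)/def2-SVP in the gas phase goes up by 7.5 kcal/mol, from 11.3 kcal/mol to 18.8 kcal/mol.

A gap in energy names no place in the structure, and a sceptic goes on to the transition states, bond by bond. The group stands on C1. The next bond to ask about is C3-C1. How long is it in each member? The optimised structures show a C3-C1 distance of 1.82 Å at the transition state of the difluoromethyl member and a C3-C1 distance of 1.85 Å at the transition state of the cyclobutyl member. What about C6-O5, at the other end of the carbonyl group? C6-O5 at the transition state of the difluoromethyl member, 2.11 Å, is longer than that bond at the transition state of the cyclobutyl member, 2.05 Å.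

A length is one measure; how far a bond has come needs its order. The bond orders are of Wiberg's kind, in the IAO basis, at B3LYP-D3(BJ)/def2-SVP. Do the members differ in the mean progress of the new bonds? The mean share of their change in bond order that the two forming bonds have made at the transition state of the difluoromethyl member, 50%, and that at the transition state of the cyclobutyl member, 51%, are about the same. Inside each member, which new bond has come further? At the transition state of the difluoromethyl member, C6-O5 is less advanced than C3-C1, and at the transition state of the cyclobutyl member, C6-O5 is less advanced than C3-C1. How evenly do the two change? The synchronicity at the transition state of the cyclobutyl member, 0.74, is larger than that at the transition state of the difluoromethyl member, 0.67. Where along the path do the saddle points stand? The transition state is central in both members.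

One end of the path is still unchecked: where does the step finish? Here the computed result is that the reaction energy in electronic energy between the separate, relaxed molecules of the two sides at ωB97M-V/def2-TZVP//B3LYP-D3(BJ)/def2-SVP in the gas phase for the difluoromethyl member, -9.5 kcal/mol, is lower than that for the cyclobutyl member, -5.1 kcal/mol. A further check lies at the geometry's own level, where the barrier in electronic energy above the separated molecules at B3LYP-D3(BJ)/def2-SVP in the gas phase for the difluoromethyl member, 8.0 kcal/mol, is lower than that for the cyclobutyl member, 17.2 kcal/mol.

Which distance at the transition state goes with the barrier in this pair?

In this pair the lower barrier in electronic energy above the separated molecules at ωB97M-V/def2-TZVP//B3LYP-D3(BJ)/def2-SVP in the gas phase goes with the longer C6-O5 distance at the transition state.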